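`N#Cc1cccc([C:8]2=[C:3](F)[C:10](=[O:2])[C:7](=[O:1])[O:6]2)c1`

The five-membered ring of the reactant holds one oxygen, O6, and four carbons. O6 is bonded to C7 and to C8. C7 carries the carbonyl oxygen O1 and is joined to C10, which carries the carbonyl oxygen O2. C10 is bonded to C3, the carbon with the fluorine, and C3 is double-bonded to C8, which bears a benzene ring with a cyano group. The reaction as drawn is `N#Cc1cccc([C:8]2=[C:3](F)[C:10](=[O:2])[C:7](=[O:1])[O:6]2)c1>>N#Cc1cccc([C:8]([C:3](F)=[C:10]=[O:2])=[O:6])c1.[C-:7]#[O+:1]`. As drawn, from left to right, this step is a loss of carbon monoxide from a furan-2,3-dione to an alpha-oxoketene. Two bonds break, O6-C7 and C7-C10, and C7 leaves with O1 as carbon monoxide. O6-C8 rises to a double bond, C3-C8 drops to a single bond, C10-C3 rises to a double bond, and C7-O1 rises to a triple bond. The chain that remains runs from C8, now a carbonyl carbon with O6, through C3 to C10, which keeps O2. The fluorine stays on C3, and the benzene ring stays on C8.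

How high is the saddle point of this step? From which point is that height counted, and how far does the number move when the energies of the same geometries are taken at other levels? The level is ωB97M-V/def2-TZVP//B3LYP-D3(BJ)/def2-SVP in the gas phase, the energies are given in electronic energy and a barrier is counted from the reactant at its lowest located minimum, unless something else is named. The step faces a barrier of 32.3 kcal/mol in electronic energy above the reactant at its lowest located minimum at ωB97M-V/def2-TZVP//B3LYP-D3(BJ)/def2-SVP in the gas phase.

The drawing has one reactant molecule, so there are no separated partners to count from. The path ends on the reactant side in a minimum, which serves as a starting point of its own. The step then shows a barrier of 32.2 kcal/mol in electronic energy above the minimum at the reactant end of the path at ωB97M-V/def2-TZVP//B3LYP-D3(BJ)/def2-SVP in the gas phase.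

Next comes the level of theory, with the geometries held in place. One set of structures, the saddle point and the minima on both sides as optimised at B3LYP-D3(BJ)/def2-SVP, gives a barrier in electronic energy above the reactant at its lowest located minimum in the gas phase of 34.8 kcal/mol at B3LYP-D3(BJ)/def2-SVP, 33.3 kcal/mol at B3LYP-D3(BJ)/6-31G(d), 33.9 kcal/mol at M06-2X/def2-TZVP, 35.3 kcal/mol at ωB97X-D/def2-TZVP and 32.3 kcal/mol at ωB97M-V/def2-TZVP. Each shift is taken against the level of the geometry itself. First, from B3LYP-D3(BJ)/def2-SVP to B3LYP-D3(BJ)/6-31G(d)//B3LYP-D3(BJ)/def2-SVP the barrier, counted from the reactant at its lowest located minimum, falls by 1.5 kcal/mol; both barriers are in electronic energy in the gas phase. Next, from B3LYP-D3(BJ)/def2-SVP to M06-2X/def2-TZVP//B3LYP-D3(BJ)/def2-SVP the barrier, counted from the reactant at its lowest located minimum, moves by 0.9 kcal/mol: the two values count as about the same; both barriers are in electronic energy in the gas phase. Last, from B3LYP-D3(BJ)/def2-SVP to ωB97X-D/def2-TZVP//B3LYP-D3(BJ)/def2-SVP the barrier, counted from the reactant at its lowest located minimum, moves by 0.5 kcal/mol: the two values count as about the same; both barriers are in electronic energy in the gas phase.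

What remains is where the step leads: the open chain and carbon monoxide. The step has a reaction energy that comes to 20.5 kcal/mol in electronic energy between the minima at the two ends of the path at ωB97M-V/def2-TZVP//B3LYP-D3(BJ)/def2-SVP in the gas phase. The path shows a reaction energy that comes to 27.2 kcal/mol in electronic energy between the minima at the two ends of the path at B3LYP-D3(BJ)/def2-SVP in the gas phase.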